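Question: for the hydrogen shift `C[C@@H]1[N:4]=[CH:8]O[CH2:5]1>>C[C@@H]1[NH:4][CH:8]=[O+][CH-:5]1`, how high is the barrier at each of three levels of theory when one set of optimised structures is kept throughout?

Answer. N4-H5 forms and C5-H5 breaks. The reactant `C[C@@H]1[N:4]=[CH:8]O[CH2:5]1` is a five-membered ring that holds one nitrogen and one oxygen. N4 is doubly bonded to C8, C8 is singly bonded to the ring oxygen, and the oxygen is bonded to C5, the ring carbon that bears H5. The carbon between N4 and C5 carries a methyl group. The step takes H5 from C5 and places it on N4. In the product `C[C@@H]1[NH:4][CH:8]=[O+][CH-:5]1` the ring is still closed. C5 is drawn with a negative formal charge, the ring oxygen with a positive one and a double bond to C8, and C8-N4 drops to a single bond. A neutral molecule without formal charges turns into one drawn with two opposite charges on neighbouring ring atoms.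

The saddle point and the minima on both sides of it were optimised at B3LYP-D3(BJ)/def2-SVP in the gas phase; every further level is a single point on those structures. What does the transfer of H5 cost at the geometry's own level? What do the two further levels make of the same saddle point, and by how much does each number differ from the geometry's own?

On conventions, unless something else is named, an energy here is an electronic energy at B3LYP-D3(BJ)/def2-SVP in the gas phase, and a barrier is counted from the minimum at the reactant end of the path.

As for the barrier of the transfer of H5, with the saddle point and the minima on both sides kept as optimised at B3LYP-D3(BJ)/def2-SVP, the barrier in electronic energy above the minimum at the reactant end of the path in the gas phase comes to 80.9 kcal/mol at B3LYP-D3(BJ)/def2-SVP, 83.3 kcal/mol at M06-2X/def2-TZVP and 82.5 kcal/mol at ωB97M-V/def2-TZVP.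

The energy of `C[C@H]1[CH-][O+]=CN1` relative to `C[C@H]1COC=N1` comes next, and the geometry's own level yields a 58.5 kcal/mol reaction energy in electronic energy between the minima at the two ends of the path at B3LYP-D3(BJ)/def2-SVP in the gas phase. The second level in the series has a 64.0 kcal/mol reaction energy in electronic energy between the minima at the two ends of the path at M06-2X/def2-TZVP//B3LYP-D3(BJ)/def2-SVP in the gas phase. From the third level comes a 63.9 kcal/mol reaction energy in electronic energy between the minima at the two ends of the path at ωB97M-V/def2-TZVP//B3LYP-D3(BJ)/def2-SVP in the gas phase.

Now the shifts against the geometry's own level, in the same order. For this saddle point, going from B3LYP-D3(BJ)/def2-SVP to M06-2X/def2-TZVP//B3LYP-D3(BJ)/def2-SVP, in electronic energy in the gas phase, raises the barrier, counted from the minimum at the reactant end of the path, by 2.5 kcal/mol. Likewise, going from B3LYP-D3(BJ)/def2-SVP to ωB97M-V/def2-TZVP//B3LYP-D3(BJ)/def2-SVP, in electronic energy in the gas phase, raises the barrier, counted from the minimum at the reactant end of the path, by 1.6 kcal/mol.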